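Here is our molecule on the board: `c1cc(ccc1S(=O)(N1CCN(CC1)[C@H:5]([CH3:6])[C:2]([N:1]1[CH2:7]Cc2c([CH2:3]1)nccc2)=[O:4])=O)C(C)(C)C` We start at the tert-butyl end, cross the benzene ring to the sulfonyl group, and step onto the piperazine ring. Its other nitrogen carries C5, which holds methyl C6 and joins carbonyl carbon C2, with O4 on it. C2 is bonded to N1, the nitrogen of a six-membered ring fused to a pyridine; C3 joins that pyridine directly, and C7 reaches it through another methylene. Our moving part is C2-N1. The motion is a turn about the bond from carbon to nitrogen of a tertiary amide. In the starting form C7 stands on the side of O4, and in the final form C3 does. Behind both energies and geometries stands OrbMol v2, which is a neural network potential.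

The forecaster saw a note on the starting form, the drawing and the kind of step, and no number. The forecaster reasoned that turning C2-N1 broke the overlap between the nitrogen lone pair and the carbonyl, and took this as the main cost, with nothing around the isolated molecule to support the charge-separated form. Branched C5 seemed to press on whichever ring methylene lay opposite O4, straining the minimum in a way the saddle partly relieved, while the electron-poor pyridine beside C3 made N1 a weaker donor, and both trimmed the barrier a little. The forecaster judged that the six-membered ring held C3 and C7 back and added little at the saddle, where the nitrogen pyramidalised and its lone pair turned away from the carbonyl. The two rotamers differed only in which methylene faced O4, and although benzylic C3 might interact a little better with O4, the forecaster settled on near degeneracy, with the end a shade above the start. With the partial double bond lost at the saddle, C2-N1 was pictured stretching to almost a single bond.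

Now we put the calculation on the board. The measure is gas-phase electronic energy, from the first minimum, unless said otherwise. We find a climb of 21.0 kcal/mol in electronic energy to the saddle point. The path started from one starting conformer. On the barrier in electronic energy the forecaster offered 15.5 kcal/mol, which is 5.5 kcal/mol too low. We also note a return barrier of 15.5 kcal/mol in electronic energy. We add a free energy barrier of 20.8 kcal/mol at 298 K and one atmosphere (low modes after Grimme). The end lies 5.5 kcal/mol above the start in electronic energy. In free energy at 298 K, the end minus the start is 5.5 kcal/mol. The guess of 0.2 kcal/mol for end minus start in electronic energy ended up 5.3 kcal/mol too low. OrbMol v2 aims to copy ωB97M-V/def2-TZVPD.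

Next we follow the atoms. C2-N1 runs from 1.36 Å in the starting form to 1.45 Å at the top of the barrier and to 1.36 Å in the final form. On the axis at the transition state the forecaster named 1.44 Å, which is 0.01 Å too short. The sum of the three bond angles at N1 reads about 330° at the top of the barrier, against 360° in the starting form and 360° in the final form. C2-O4 goes from 1.22 Å through 1.20 Å at the top of the barrier to 1.22 Å. C2-C5 reads 1.52 Å at the top of the barrier, against 1.53 Å in the starting form and 1.54 Å in the final form. The torsion O4-C2-N1-C7 is about -5° in the starting form, 63° at the top of the barrier and about -175° in the final form. At the top of the barrier the torsion angle O4-C2-N1-C3 comes to -58°; it is about 180° in the starting form and about 0° in the final form. At the top of the barrier C7 and C3 straddle the carbonyl plane and lean toward O4. A turn about C5-C2 comes with the motion. The torsion angle C6-C5-C2-O4 runs from about -10° through -120° at the top of the barrier to about 105°. Just one of the two paths over the top was calculated.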